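`C[N+:3](C)([O-:2])[C@H:6]1CC[CH2:5]1`

C6, a ring carbon of a cyclobutane, carries a dimethylamine oxide group through N3, and its ring neighbour C5 is a methylene carbon with H5 as one of its two hydrogens: `C[N+:3](C)([O-:2])[C@H:6]1CC[CH2:5]1>>C[N:3](C)[OH:2].C1C[CH:5]=[CH:6]1`. As drawn, from left to right, this step is a Cope elimination.

The reactant `C[N+:3](C)([O-:2])[C@H:6]1CC[CH2:5]1` is a tertiary amine oxide. N3 bears two methyl groups, O2 and C6, and is drawn with a formal positive charge, while O2, bonded to N3 alone, is drawn with a formal negative charge. C6 is not a stereocentre, as its stereo mark comes only from the atom labels, and its four substituents are N3, C5, one hydrogen and a ring methylene carbon. The four-membered carbocycle consists of C5, C6 and two unlabelled methylene carbons, and these two stand outside the bond changes. C5 bears H5, a second hydrogen, C6 and one of those methylene carbons.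

Four bonds change. H5-C5 breaks and H5-O2 forms. C6-N3 breaks, which parts the nitrogen group from the ring. C5-C6 rises to a double bond. The two methyl groups and the nitrogen-oxygen bond keep their connections on both sides of the arrow. One molecule gives two: `C[N:3](C)[OH:2]`, dimethylhydroxylamine, in which O2 now bears the former H5 and N3 is a neutral amine nitrogen with three bonds; and `[CH:5]1=[CH:6]CC1`, cyclobutene, in which the new double bond joins C5 and C6, each now bearing one hydrogen.

Counted from the reactant at its lowest located minimum; in this class one molecule passes through the saddle point; all at B3LYP-D3(BJ)/def2-SVP in the gas phase, the geometries and harmonic frequencies too. Zero-point energy is what a molecule's vibrations keep at absolute zero; a barrier takes in its change from starting point to saddle point. A correction of -4.6 kcal/mol leads from 26.1 kcal/mol in electronic energy to 21.5 kcal/mol with zero-point energy. 63 reactions of the class are counted: their median correction is -4.3 kcal/mol, and four of five run from -4.8 kcal/mol to -3.5 kcal/mol. A margin of 0.8 kcal/mol around the electronic barrier less 4.3 kcal/mol took in at least four in five of these reactions: keep it for a further reaction. Here: 26.1 kcal/mol less 4.3 kcal/mol leaves 21.8 kcal/mol, against 21.5 kcal/mol computed: 0.3 kcal/mol apart, inside the margin. This step's electronic barrier is better taken from ωB97M-V/def2-TZVP, which on the same geometries gives 34.6 kcal/mol.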